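`F[C:4]([CH:5]=[CH2:8])=[CH2:9].Fc1cc(F)cc(C[CH:7]=[O:1])c1`

On the left of the drawing, the diene carries a fluorine on C4 and a hydrogen on C5, and it ends in the methylene carbons C8 and C9. C9 is attached to the fluorine-bearing C4, and C8 is attached to C5. The partner is an aldehyde: C7 bears the carbonyl oxygen O1 and a methylene group that links it to a difluorophenyl ring. The reaction as drawn is `F[C:4]([CH:5]=[CH2:8])=[CH2:9].Fc1cc(F)cc(C[CH:7]=[O:1])c1>>Fc1cc(F)cc(C[C@H:7]2[CH2:9][C:4](F)=[CH:5][CH2:8][O:1]2)c1`. The step drawn here, read from left to right, is a hetero-Diels-Alder reaction of a diene with a heterodienophile. Two bonds form, C9-C7 and C8-O1, and the product holds a six-membered ring of O1, C7, C9, C4, C5 and C8. C4-C5 rises to a double bond. C9-C4 and C5-C8 drop to single bonds, and C7-O1 drops to a single bond.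

The forecaster reasoned that an unactivated aliphatic aldehyde and a diene with no strong donor would match poorly in their frontier orbitals. It expected a high barrier with no acid to activate the carbonyl group, above that of an all-carbon cycloaddition of comparable substitution. It reasoned that trading three pi bonds for two sigma bonds and one new pi bond should release energy. It thought the new carbon-oxygen single bond would only partly repay the strong carbonyl pi bond. It expected the lost diene conjugation to reduce the gain further. It expected a moderately exothermic step, less so than a carbon-only cycloaddition.

Unless the sentence names something else, read every energy as electronic energy at ωB97M-V/def2-TZVP on geometries from B3LYP-D3(BJ)/def2-SVP in the gas phase and every barrier as measured from the separated molecules. The calculated transition state is endo, and its reacting atoms form a ring of six atoms. The climb to this saddle point comes to a 22.7 kcal/mol barrier above the separated molecules, in electronic energy at ωB97M-V/def2-TZVP//B3LYP-D3(BJ)/def2-SVP in the gas phase. The blind forecast of 31.0 kcal/mol for the barrier in electronic energy above the separated molecules at ωB97M-V/def2-TZVP//B3LYP-D3(BJ)/def2-SVP in the gas phase came out 8.3 kcal/mol too high.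

The same saddle point can be quoted in other kinds of energy. The first correction leads to a 24.9 kcal/mol barrier above the separated molecules, in electronic energy with zero-point energy at ωB97M-V/def2-TZVP//B3LYP-D3(BJ)/def2-SVP in the gas phase. The enthalpy of activation is the enthalpy difference between the transition state and the separated molecules, which includes the zero-point energy, the thermal energy and the pressure-volume term. Next on the ladder comes a 23.9 kcal/mol barrier above the separated molecules, in enthalpy at ωB97M-V/def2-TZVP//B3LYP-D3(BJ)/def2-SVP in the gas phase. The following rung brings a 38.8 kcal/mol barrier above the separated molecules, in free energy (harmonic, 1 atm) at ωB97M-V/def2-TZVP//B3LYP-D3(BJ)/def2-SVP in the gas phase. Another choice for the vibrations leads to a 39.5 kcal/mol barrier above the separated molecules, in free energy (low modes after Grimme, 1 atm) at ωB97M-V/def2-TZVP//B3LYP-D3(BJ)/def2-SVP in the gas phase. With the change of standard state comes a 36.9 kcal/mol barrier above the separated molecules, in free energy (harmonic, 1 M) at ωB97M-V/def2-TZVP//B3LYP-D3(BJ)/def2-SVP in the gas phase. Its counterpart is a 37.6 kcal/mol barrier above the separated molecules, in free energy (low modes after Grimme, 1 M) at ωB97M-V/def2-TZVP//B3LYP-D3(BJ)/def2-SVP in the gas phase.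

The path ends with a -20.7 kcal/mol reaction energy between the minima at the two ends of the path, in electronic energy at ωB97M-V/def2-TZVP//B3LYP-D3(BJ)/def2-SVP in the gas phase. The geometry method itself gives a -19.0 kcal/mol reaction energy between the minima at the two ends of the path, in electronic energy at B3LYP-D3(BJ)/def2-SVP in the gas phase. The relaxed partners give a -29.2 kcal/mol reaction energy between the separate, relaxed molecules of the two sides, in electronic energy at ωB97M-V/def2-TZVP//B3LYP-D3(BJ)/def2-SVP in the gas phase. The blind forecast of -22.0 kcal/mol for the reaction energy in electronic energy between the separate, relaxed molecules of the two sides at ωB97M-V/def2-TZVP//B3LYP-D3(BJ)/def2-SVP in the gas phase came out 7.2 kcal/mol too high.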